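The two reactants are `CNNC` and `N=O`, and the product is `CN(C)NNO`; with labels on the reacting atoms the step is written `C[NH:5][NH:9][CH3:8].[O:4]=[NH:2]>>C[N:5]([NH:9][NH:2][OH:4])[CH3:8]`. In the hydrazine, two nitrogen atoms are joined to each other. N5 carries a methyl group and the hydrogen H5. N9 carries a hydrogen of its own and the methyl carbon C8. The second reactant is a nitrogen N2 doubly bonded to the oxygen O4, with one hydrogen on N2. Comparing the two sides of the equation gives the list of changes. N9-N2 forms and links the two molecules. O4-H5 forms while N5-H5 breaks, which moves the hydrogen from the hydrazine to the oxygen. C8-N5 forms while C8-N9 breaks, which moves the methyl group from one hydrazine nitrogen to its neighbour. N2-O4 drops to a single bond. The reacting atoms form a ring of six atoms at the transition state.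

From the structures alone, the forecaster reasoned that the step joins two unlike tasks. The addition of N9 to N2 and the passage of H5 to O4 were expected to be cheap. The forecaster judged the shift of a methyl group between two adjacent nitrogen atoms to be intrinsically very costly, since the bridging carbon would be properly bonded to neither nitrogen and would have no lone pair or pi system to support it. It reasoned that the addition and the hydrogen transfer would therefore go first, and that N5 would push in on C8 only at the top of the path. The saddle point should then be ruled by the methyl shift and lie late, with O4-H5 and N9-N2 expected to be largely in place there. The forecaster concluded that the barrier would be very large, and that the path through its one saddle point should look like two stages.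

Two conventions are needed to follow the path: barriers are counted from the complex of the two partners; unless something else is named they are given in electronic energy, in the gas phase, at B3LYP-D3(BJ)/def2-SVP, and the bond orders are of Wiberg's kind, in the IAO basis. The place to look near the reactant end is the contact between the two molecules and the hydrogen on N5: 24% into the stretch of the path in which the bonds change, the electronic energy at B3LYP-D3(BJ)/def2-SVP in the gas phase stands at 17.2 kcal/mol above the complex of the two partners; C8-N5 is 2.24 Å long (bond order 0.02), N9-N2 is 1.87 Å long (0.43), O4-H5 is 1.51 Å long (0.17), C8-N9 is 1.45 Å long (1.00), N5-H5 is 1.05 Å long (0.74). What remains to be followed from there is the methyl carbon and its two nitrogen neighbours. As to the sequence, the blind forecast that O4-H5 would change before C8-N5 along the path holds: along the path O4-H5 changes before C8-N5. The calculation also settles the relation of the hydrogen's old bond to the methyl group's old bond: along the path N5-H5 changes before C8-N9. On the question of where the summit lies, the transition state comes at 76% of the stretch of the path in which the bonds change. The blind forecast that the transition state would be late holds: judged by how far the bond changes have come, the transition state is late. Beyond the summit the interest is in how C8 stands between N9 and N5: 96% into the stretch of the path in which the bonds change, the electronic energy at B3LYP-D3(BJ)/def2-SVP in the gas phase stands at 58.6 kcal/mol above the complex of the two partners; C8-N5 is 1.81 Å long (bond order 0.84), N9-N2 is 1.37 Å long (1.06), O4-H5 is 0.98 Å long (0.80), C8-N9 is 1.99 Å long (0.10), N5-H5 is 1.93 Å long (0.08). Regarding the form of the profile, the blind forecast that the path would run in two stages does not hold: the path runs in one stage.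

The height of the summit is the last question. The path's own level yields a barrier in electronic energy above the complex of the two partners at B3LYP-D3(BJ)/def2-SVP in the gas phase that comes to 79.2 kcal/mol. A single-point energy on the same geometries returns a barrier in electronic energy above the complex of the two partners at ωB97M-V/def2-TZVP//B3LYP-D3(BJ)/def2-SVP in the gas phase that comes to 75.9 kcal/mol. For the height, the blind forecast of 60.0 kcal/mol for the barrier in electronic energy above the complex of the two partners at B3LYP-D3(BJ)/def2-SVP in the gas phase came out 19.2 kcal/mol too low.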